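I take the drawing as it stands: `CC[CH2:8]\[CH:6]=[CH:3]/[CH:5]=[CH:9]\C=C\C(F)(F)F>>CC/[CH:8]=[CH:6]/[CH:3]=[CH:5]\[CH2:9]/C=C/C(F)(F)F`. The forecaster thought of conjugation straight away. I hold that thought for a moment and read the labels. The step drawn here, read from left to right, is a [1,5]-sigmatropic hydrogen shift. C8 carries H8 and the ethyl group. C9 carries the vinyl arm that ends in the trifluoromethyl group. Between these two ends run C6, C3 and C5. H8-C8 breaks and H8-C9 forms. C8-C6 rises to a double bond, and so does C3-C5. C6-C3 drops to a single bond, and so does C5-C9.

Now the reasoning from the structures alone. The forecaster reasoned that the reactant would carry one conjugated triene and that the product would carry a diene and an isolated alkene. It reasoned that this loss of conjugation would make the step somewhat uphill and push the barrier up. The forecaster argued that the vinyl arm on C9 would delocalize the radical-like character at the chain ends and trim the barrier. It thought the ethyl group on C8 would offer mild stabilization. The forecaster concluded that these effects would roughly cancel and leave the barrier near the intrinsic value for this kind of shift. The forecaster pictured the hydrogen roughly midway between C8 and C9. It reasoned that the breaking bond should be a little shorter than the forming one, because the product should be slightly less stable, but that argument runs Hammond's postulate backwards: a less stable product points to a later transition state and a longer breaking bond. The forecaster judged the transition state to be central.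

I take the height of the climb next. Unless something else is named, an energy here is an electronic energy at ωB97M-V/def2-TZVP on geometries from B3LYP-D3(BJ)/def2-SVP in the gas phase, and a barrier is counted from the reactant at its lowest located minimum. The barrier in electronic energy above the reactant at its lowest located minimum in the gas phase, always with the saddle point and the minima on both sides as optimised at B3LYP-D3(BJ)/def2-SVP, comes to 38.9 kcal/mol at B3LYP-D3(BJ)/def2-SVP, 40.3 kcal/mol at B3LYP-D3(BJ)/6-31G(d), 42.0 kcal/mol at M06-2X/def2-TZVP, 36.8 kcal/mol at PBE0-D3(BJ)/def2-SVP and 41.1 kcal/mol at ωB97M-V/def2-TZVP. The blind forecast of 35.0 kcal/mol for the barrier in electronic energy above the reactant at its lowest located minimum at ωB97M-V/def2-TZVP//B3LYP-D3(BJ)/def2-SVP in the gas phase lies 6.1 kcal/mol under the calculated value.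

I also check two continuum media. Going from the gas phase to the SMD (solvation model based on density) continuum model of toluene at B3LYP-D3(BJ)/def2-SVP, in electronic energy, moves the barrier, counted from the reactant at its lowest located minimum, by 0.5 kcal/mol, which counts as about the same. Going from the gas phase to the SMD (solvation model based on density) continuum model of acetonitrile at B3LYP-D3(BJ)/def2-SVP, in electronic energy, moves the barrier, counted from the reactant at its lowest located minimum, by 0.9 kcal/mol, which counts as about the same.

Now the hydrogen itself, one bond at a time. The breaking bond starts from H8-C8 at 1.10 Å at the reactant end of the path and reaches H8-C8 at 1.44 Å at the transition state. The forecast of 1.43 Å for H8-C8 is 0.01 Å shorter than the calculated value and counts as a hit. Read from the far side, the forming bond goes from H8-C9 at 1.11 Å at the product end of the path to H8-C9 at 1.49 Å at the transition state. The forecast of 1.47 Å for H8-C9 is 0.02 Å shorter than the calculated value and counts as a hit.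

How far has everything come at the top of the climb? Charges are IAO charges and bond orders are Wiberg bond orders in the IAO basis, at B3LYP-D3(BJ)/def2-SVP. Around the moving hydrogen I find a bond order of 0.46 for H8-C8 at the transition state and a bond order of 0.42 for H8-C9. Along the chain I find a bond order of 1.40 for C8-C6 and a bond order of 1.53 for C3-C5. Beside them stand a bond order of 1.39 for C6-C3 and a bond order of 1.29 for C5-C9. Along the path H8-C8 and H8-C9 change together, and the path has a single stage. I put the two bonds to hydrogen on one scale. H8-C8 has made 51% of its change in bond order at the transition state, and H8-C9 has made 45% of its change in bond order. On average the two forming and breaking bonds stand at 48% of their change in bond order. The calculation adds a synchronicity of 0.94 at the transition state. The blind forecast that the transition state would be central holds: the saddle point is central.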